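`Br[C:5](=[CH2:9])[CH:4]=[O:3].CO[C:7]1=[CH:1]CCCC1`

Notes to self on this step. C5 carries the bromine and stands between C9, a terminal methylene, and C4, the aldehyde carbon with O3 on it. On the other partner C7 carries the methoxy group and is double-bonded to C1, which holds one hydrogen; both are members of a six-membered carbon ring.

The step as drawn: `Br[C:5](=[CH2:9])[CH:4]=[O:3].CO[C:7]1=[CH:1]CCCC1>>CO[C@:7]12CCCC[C@H:1]1[CH2:9][C:5](Br)=[CH:4][O:3]2`. Two bonds form, C9-C1 and O3-C7, and a new six-membered ring closes through O3, C4, C5, C9, C1 and C7. In the drawing C5-C4 rises to a double bond and C4-O3 drops to a single bond. C9-C5 drops to a single bond and C1-C7 drops to a single bond.

As drawn, from left to right, this step is a hetero-Diels-Alder reaction of a heterodiene with an alkene. The ring that holds the reacting double bond sits under the diene's two inner atoms, and the group on that ring's reacting carbon points away from them.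

The forecaster reasoned that the bromine and the carbonyl should make the heterodiene electron poor, and that the methoxy group should make the cyclohexene electron rich. Electrons should then flow from the cyclohexene into the heterodiene. C1 should be the nucleophilic end and C9 the electrophilic end, so C9-C1 should form first. Positive charge on C7 should then get help from the methoxy oxygen, and O3-C7 should close afterwards. The forecaster reasoned that C7 becoming quaternary would delay O3 further. A single transition state with two recognisable stages was expected from all this. The forecaster reasoned that the polarity match and the bromine should ease the barrier, while closure onto C7 should cost some of that back. The forecaster concluded that the transition state should sit in the middle of the path, with one bond advanced and the other long.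

Now the path. By bond order is meant the Wiberg bond order in the IAO basis, by charge the IAO charge. Unless the sentence names something else, read every energy as electronic energy at B3LYP-D3(BJ)/def2-SVP in the gas phase and every barrier as measured from the complex of the two partners. Watch C9-C1 and O3-C7 in the calculation: 2% of the way along the stretch of the path in which the bonds change, the electronic energy at B3LYP-D3(BJ)/def2-SVP in the gas phase lies 3.3 kcal/mol above the complex of the two partners; C9-C1 measures 2.50 Å (bond order 0.13), O3-C7 measures 3.23 Å (0.02).

How high is the barrier? The calculation gives a 12.7 kcal/mol barrier above the complex of the two partners, in electronic energy at ωB97M-V/def2-TZVP//B3LYP-D3(BJ)/def2-SVP in the gas phase. The path itself has a 9.1 kcal/mol barrier above the complex of the two partners, in electronic energy at B3LYP-D3(BJ)/def2-SVP in the gas phase. The blind forecast of 13.0 kcal/mol for the barrier in electronic energy above the complex of the two partners at B3LYP-D3(BJ)/def2-SVP in the gas phase was 3.9 kcal/mol too high.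

Where does the transition state lie? The transition state comes at 22% of the stretch of the path in which the bonds change. The blind forecast that the transition state would be central does not hold: judged by how far the bond changes have come at the transition state, 28% on average (under 40% early, over 60% late), the transition state is early; the per cent of the stretch says where it lies on the way, which is another measure.

Do the two new bonds change together or one after the other? The blind forecast that C9-C1 would change before O3-C7 along the path holds: along the path C9-C1 changes before O3-C7. In figures, C9-C1 reaches half of its change at 22% of the stretch of the path in which the bonds change, and O3-C7 reaches half of its change at 80% of that stretch. As for the shape of the path, the blind forecast that the path would run in two stages holds: the path runs in two stages through a single transition state, with no minimum between them.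

Now look again at C9-C1 and O3-C7: 49% of the way along the stretch of the path in which the bonds change, the electronic energy at B3LYP-D3(BJ)/def2-SVP in the gas phase lies 6.2 kcal/mol above the complex of the two partners; C9-C1 measures 1.64 Å (bond order 0.83), O3-C7 measures 2.70 Å (0.12). The path goes on beyond the point at 49% of that stretch: the energy there is still 38.4 kcal/mol above the minimum at the product end of the path. The step has a -32.2 kcal/mol reaction energy between the minima at the two ends of the path, in electronic energy at B3LYP-D3(BJ)/def2-SVP in the gas phase.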